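In `C[C:8](Cl)=[C:9]=O.COC(C)=[C:6]=[O:4]>>CO/C(C)=[C:6]1/[C@:8](C)(Cl)[C:9](=O)[O:4]1` a methyl group and a chlorine atom sit on C8, next to the central ketene carbon C9 of the left-hand molecule. In the other ketene, C6 is the central carbon and O4 its oxygen, and a methoxy group and a methyl group sit on the carbon next to C6. As drawn, from left to right, this step is a [2+2] cycloaddition of two ketenes to a 4-alkylidene beta-lactone (the diketene type). The molecule `C[C:8](Cl)=[C:9]=O` brings C8 and C9 to the new bonds, and `COC(C)=[C:6]=[O:4]` brings C6 and O4: a carbon-carbon pair from the one, a carbon-oxygen pair from the other. The product side holds one molecule, `CO/C(C)=[C:6]1\[O:4][C:9](=O)[C@@:8]1(C)Cl`, and it contains a four-membered ring. C8-C6 forms between the carbon that bears the chlorine and the central carbon of the methoxy-bearing ketene. C9-O4 forms between the central carbon of the chlorine-bearing ketene and the oxygen of the other. C8-C9 drops to a single bond, and C6-O4 drops to a single bond. The chlorine atom now stands on a saturated ring carbon, C8, which carries four different groups and is drawn with one configuration. The ring carbon next to it, C6, ends as the attachment point of the double bond to the methoxy-bearing carbon, and the drawing fixes the arrangement about that double bond as well. C9 ends as the carbonyl carbon of a cyclic ester, with O4 as the ring oxygen. In this class two molecules become one; a reaction energy here is the product side's energy less the reactant side's, taken between the separate, relaxed molecules of the two sides; the geometries, the harmonic frequencies and the energies all come from one level, B3LYP-D3(BJ)/def2-SVP in the gas phase; free energies are for ideal gases at 298.15 K, each species at 1 atm. This step's reaction energy is -47.7 kcal/mol in electronic energy and -29.8 kcal/mol in free energy: a correction of +17.9 kcal/mol. The entropy term alone comes to +15.1 kcal/mol: the product is one molecule where two moved and turned freely, and that motion is now vibration; zero-point energy and thermal enthalpy make up the other +2.8 kcal/mol of the correction. For the 22,021 computed steps of whatever class in which two molecules become one, the largest with 28 non-hydrogen atoms, +18.1 kcal/mol is the median correction, and from +16.1 kcal/mol to +19.7 kcal/mol lie four in five; without a class to go by, the estimate is the electronic reaction energy plus 18.1 kcal/mol, give or take 2.0 kcal/mol. The margin is too narrow for some kinds of joining, though, whose correction is only about 15 kcal/mol. +17.4 kcal/mol is the median correction of 134 counted steps of this one class; four in five of them lie from +16.9 kcal/mol to +18.1 kcal/mol; the step told here stands inside that range. With the class known, add 17.4 kcal/mol to a further step's electronic reaction energy to get the one in free energy, with a margin of 0.7 kcal/mol (how far that range reaches from its median); what the margin covers is the correction's spread, not the error of a reaction energy. On this step the coarser rule gives -29.6 kcal/mol against -29.8 kcal/mol computed: 0.2 kcal/mol apart, inside the coarser rule's margin of 2.0 kcal/mol. By the class's rule the estimate is -47.7 kcal/mol plus 17.4 kcal/mol, or -30.3 kcal/mol: a gap of 0.5 kcal/mol to the computed -29.8 kcal/mol, inside that rule's margin of 0.7 kcal/mol; on this step the rule by the count of molecules is the closer of the two.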